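`C/[C:7](C1OCCO1)=[S+:5]\[O-:1].FC(F)(F)[C:3]#[CH:8]>>C[C@@:7]1(C2OCCO2)[S:5][O:1][C:3](C(F)(F)F)=[CH:8]1`

`COC/[C:7](C)=[S+:5]/[O-:1].FC(F)(F)[C:3]#[CH:8]>>COC[C@:7]1(C)[S:5][O:1][C:3](C(F)(F)F)=[CH:8]1`

Each of the two reactions drawn here, read from left to right, is a 1,3-dipolar cycloaddition of a sulfine (a thiocarbonyl oxide) to an alkyne.

Both the 1,3-dioxolan-2-yl member and the methoxymethyl member start from the same terminal alkyne: C3 carries the trifluoromethyl group, C8 carries a hydrogen atom, and a triple bond joins the two carbons. Each sulfine has C7 doubly bonded to S5, with a formal positive charge on S5 and a formal negative charge on O1, the oxygen attached to S5. C7 also carries a methyl group in both sulfines. Two bonds form in each reaction, C7-C8 and O1-C3. C7-S5 drops to a single bond, and C8-C3 is drawn as a double bond in the product. No atom is lost from either partner.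

The one group that is changed sits directly on C7, an atom that receives a new bond. In the 1,3-dioxolan-2-yl member, this group is a saturated five-membered ring containing two oxygen atoms, attached to C7 through the ring carbon between those oxygens. In the methoxymethyl member, it is a methylene carbon attached to C7 and bearing a methoxy group.

Each product is a neutral five-membered ring made up of C7, S5, O1, C3 and C8. C3 bears the trifluoromethyl group and C8 the hydrogen atom. C7 is a stereocentre, bonded to S5, C8, the methyl group and the changed group.

At 1.0 kcal/mol or less a gap counts as too close to call; both members' barriers are counted from the separated molecules; the energies in both media rest on the geometries optimised in the gas phase; electronic energy and the level B3LYP-D3(BJ)/def2-SVP apply to every barrier here. In the gas phase one finds a barrier of 10.7 kcal/mol for the 1,3-dioxolan-2-yl member and of 12.0 kcal/mol for the methoxymethyl member, a gap of 1.3 kcal/mol with the 1,3-dioxolan-2-yl member as the lower. The 1,3-dioxolan-2-yl member's barrier stands at 11.8 kcal/mol and the methoxymethyl member's at 12.6 kcal/mol in a conductor-like polarizable continuum model of toluene; at 0.8 kcal/mol apart the two are too close to call. The barriers move by +1.1 kcal/mol for the 1,3-dioxolan-2-yl member and by +0.6 kcal/mol for the methoxymethyl member between the gas phase and the conductor-like model of toluene; the methoxymethyl member's barrier less the 1,3-dioxolan-2-yl member's makes a gap of +1.3 kcal/mol before the change and of +0.8 kcal/mol after, a move of 0.5 kcal/mol. Taking the counted pairs of the class together, 562 pairs of 457 reactions, the median size of a barrier's move is 1.6 kcal/mol, that of a gap's move 0.2 kcal/mol; 0.5 kcal/mol or less is the move of eight gaps in ten; among the 276 pairs with a called gap in the gas phase the order is the same in the conductor-like model of toluene for 243, the other way round for none and too close to call for 33; this pair is one of those counted. For a further pair of this class, the gap in the conductor-like model of toluene is usually found within 0.5 kcal/mol of the gap in the gas phase; the barriers themselves move at least twice as far: 1.6 kcal/mol in the median against 0.2 kcal/mol; none of these numbers says how accurate the continuum model is. This pair's gap moves by 0.5 kcal/mol, within the allowance of 0.5 kcal/mol; and the order that is called in the gas phase cannot be called in the conductor-like model of toluene.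

How often such an estimate holds was counted on some computed cases of the class; for further cases it may hold less often.

Oxidised sulfur needs a larger basis than def2-SVP. On the same geometries the more reliable ωB97M-V/def2-TZVP gives gas-phase barriers of 20.6 kcal/mol for the 1,3-dioxolan-2-yl member and 21.8 kcal/mol for the methoxymethyl member.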